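How far along its path does the saddle point of this step lie, how does that go with the reaction energy, and does this step stand with its class?

At the reactant end of the path, before any bond has started to change, the molecule is `C[B:3](C)[CH2:7][C:8](C)=[O:5]`, and the whole change as drawn is `C[B:3](C)[CH2:7][C:8](C)=[O:5]>>C[B:3](C)[O:5][C:8](C)=[CH2:7]`. As drawn, from left to right, this step is a 1,3-shift of boron from carbon to oxygen in an alpha-boryl ketone.

In the reactant, B3 has three carbon neighbours: two methyl groups and C7. C7 is a methylene carbon with two hydrogens, and it stands between B3 and C8. C8 is the carbonyl carbon, which bears a methyl group and C7 and has a double bond to O5. O5 has C8 as its sole neighbour. The molecule is an open chain with no ring, and no formal charge is drawn on any atom.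

Four atoms take part in the change: B3, C7, C8 and O5. Along the molecule they run in that order, from B3 through C7 and C8 to O5, and the two ends of that run are the atoms that become bonded to each other.

At the product end stands `C[B:3](C)[O:5][C:8](C)=[CH2:7]`. B3 keeps its two methyl groups, and its third neighbour is now O5. O5 has two neighbours, B3 and C8. C8 keeps its methyl group, and C7, with its two hydrogens, is now the methylene end of a carbon-carbon double bond. The carbonyl group of the reactant is gone, and the oxygen stands between boron and carbon.

Bond by bond, the change reads as follows. B3-O5 forms. B3-C7 breaks. C7-C8 rises to a double bond. C8-O5 drops to a single bond. That makes one bond formed, one broken and two that change their order.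

No hydrogen changes its place, and each of the three methyl groups stays on the atom that bears it in the reactant. Both sides hold five carbons, eleven hydrogens, one boron and one oxygen, so reactant and product are isomers. Boron has three neighbours at both ends of the path, and the one that differs is the third: a carbon in the reactant, an oxygen in the product.

Energies are electronic, at B3LYP-D3(BJ)/def2-SVP in the gas phase, counted from the minimum at the reactant end of the path; how far a bond has come means the share made of its change in Wiberg bond order between the path's two ends. 8.9 kcal/mol is the barrier, -18.9 kcal/mol the reaction energy. At the saddle point B3-O5 measures 1.57 Å (bond order 0.71) and B3-C7 measures 1.89 Å (bond order 0.55). There the two forming and breaking bonds have come 50% of their way on the mean; in its class, 32 steps computed alike, the median is 52% and eight of ten lie between 50% and 54%: this step lies at the lower edge of that span, within a point of its end. These steps split at their median reaction energy, -14.0 kcal/mol: the more downhill half has its saddle points at a median of 51%, the other half at 52%: within a point of each other: in this class the two halves do not part; this step is of the more downhill half. Beside two other classes computed alike, from the most downhill on, each with its median reaction energy and the median of how far the bonds have come at its saddle points: 133 steps of the kind a reduction of a carbonyl group by a borane (hydride from boron to carbon): -41.1 kcal/mol, 31%; this step's own class, 32 steps: -14.0 kcal/mol, 52%; 209 steps of the kind a [1,5]-sigmatropic shift of a silyl group around a cyclopentadiene ring: +1.8 kcal/mol, 51%. A next step of this step's class has 2 points to allow for around the class's median: eight of ten or more of its steps keep within that.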